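To see which bonds have to be made and broken between the labelled atoms, start from the reaction as drawn: `CC(=O)[N-:7]/[N+:4](C)=[N:8]/C(F)(F)F.C[CH:9]=[CH2:5]>>CC(=O)[N:7]1[N:4](C)[N:8](C(F)(F)F)[CH2:5][C@@H:9]1C`. The step drawn here, read from left to right, is a 1,3-dipolar cycloaddition of an azimine to an alkene.

N8-C5 and N7-C9 are the two bonds that have to be made, and both are new on the product side. No pair of bonded atoms comes apart as drawn: N8-N4 drops to a single bond, and C5-C9 drops to a single bond. The left side holds two molecules. The first is an open chain of three nitrogens, N7, N4 and N8. N7 carries the negative formal charge and an acetyl group, N4 carries the positive formal charge and a methyl group, and N8, double-bonded to N4, bears a trifluoromethyl group. The second molecule is propene, whose double bond joins the methylene end C5 to C9, and C9 bears the methyl group and one hydrogen. The right side is a single molecule with no formal charges, a saturated five-membered ring running N7, N4, N8, C5, C9 and back to N7. C9 is a stereocentre in this ring, drawn as one configuration.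

The two levels differ in how the energy is computed, not in the structures: the geometries are those of B3LYP-D3(BJ)/def2-SVP; a reaction energy is the difference between the separate, relaxed molecules of the two sides; the comparison is of electronic energies in the gas phase. For this step the calculation gives a reaction energy of -49.6 kcal/mol at B3LYP-D3(BJ)/def2-SVP and of -40.3 kcal/mol at B3LYP-D3(BJ)/def2-TZVP: the reaction energy shifts by +9.3 kcal/mol. Among the 232 steps counted for this class, the shift has a median of +10.0 kcal/mol, eight of ten from +8.5 kcal/mol to +11.5 kcal/mol; among those counted, this step lies inside that span. Given a further step of the class, the reaction energy at B3LYP-D3(BJ)/def2-TZVP is estimated as the one at B3LYP-D3(BJ)/def2-SVP plus 10.0 kcal/mol, usually to within 1.5 kcal/mol, that span's farthest reach from its median; such a margin covers the move from one level to the other and says nothing of the error left at the second. Applied to this step, the rule turns -49.6 kcal/mol into -39.6 kcal/mol (plus 10.0 kcal/mol); the calculation at B3LYP-D3(BJ)/def2-TZVP has -40.3 kcal/mol, 0.7 kcal/mol away, inside the margin.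

How often such an estimate holds was counted on some computed cases of the class; for further cases it may hold less often.

On the same geometries the more reliable ωB97M-V/def2-TZVP gives this step a reaction energy of -51.9 kcal/mol.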